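A: The step is `C(NC(Nc1ccc(Cl)cc1)=O)Cc1[cH:3][cH:4]sc1.[C:5](F)(F)F>>C1(=CS[CH:4][C@@H:3]1[C:5](F)(F)F)CCNC(Nc1ccc(Cl)cc1)=O`. C3 carries one hydrogen and sits next to the ring carbon that bears the side chain. C4 carries one hydrogen and sits next to sulfur. C5 carries three fluorines.

B: And the side chain?

A: Two methylene groups, then a nitrogen, the carbonyl, a second nitrogen and a chlorinated benzene ring.

B: What kind of step is this?

A: The change drawn is an attack of a small carbon radical at a ring carbon of a five-membered aromatic ring.

B: Which bonds change?

A: C3-C5 forms, and nothing breaks as drawn. C3-C4 becomes single. In the product C3 carries both its hydrogen and the trifluoromethyl group, and C4 carries the unpaired electron.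

B: Two questions, then. How close is C5 to C3 at the transition state, and how much does the ring bond stretch there?

A: The saddle point shows C3-C5 of length 2.21 Å in the transition state, against a C3-C5 distance of 1.53 Å at the path's end. For the ring bond, the computation gives C3-C4 of length 1.36 Å at the start of the path, a C3-C4 distance of 1.39 Å at the transition state and a C3-C4 distance of 1.49 Å at the path's end.

B: How large is the barrier?

A: For the energies, numbers mean gas-phase electronic energy, counted from the separated molecules. The neural network potential OrbMol v2 supplied the energies and structures. The step has a 2.1 kcal/mol barrier. The path began from one initial conformer.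

B: And the balance between the two sides?

A: The calculation puts it at a reaction energy of -26.1 kcal/mol, between the separate, relaxed molecules of both sides. The potential approximates ωB97M-V with def2-TZVPD. A correction fitted to DFT on like steps raised the energy of the separated reactants by four tenths of a kcal/mol.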